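Look first at which groups sit on the reacting atoms. Take `c1ccc([N-:5][N+:4]#[CH:8])cc1`: C8 carries a hydrogen, and N5 carries a phenyl group. Its partner in the methoxy member is `CO[C:7](C)=[CH2:9]`, with a bare methylene end at C9 and, on C7, a methyl group and a methoxy group. In the methyl member you swap that partner for `C[C:7](C)=[CH2:9]`: the methoxy group on C7 has become a methyl group, and nothing else differs. Where does the change sit, then? Directly on C7, an atom that takes a new bond. Written out, the methoxy reaction runs `c1ccc([N-:5][N+:4]#[CH:8])cc1.CO[C:7](C)=[CH2:9]>>CO[C@@:7]1(C)[CH:8]=[N:4][N:5](c2ccccc2)[CH2:9]1`. Two bonds form, C8-C7 and N5-C9, and the product `CO[C@@]1(C)C=NN(c2ccccc2)C1` has a five-membered ring.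

What would you guess from the drawing alone? The forecaster reasoned that C9 should be the nucleophilic site and that C7 could carry positive character. A methoxy group on C7 would push density onto C9 and would stabilise that positive character. A methyl group there was thought to do the same things only weakly. The forecaster concluded that the methoxy member would have the lower barrier, and it expected a clear gap between the two members.

The level is ωB97M-V/def2-TZVP//B3LYP-D3(BJ)/def2-SVP in the gas phase, the energies are given in electronic energy and a barrier is counted from the separated molecules, unless something else is named. The blind forecast that the methoxy member would have the lower barrier does not hold: the barrier in electronic energy above the separated molecules at ωB97M-V/def2-TZVP//B3LYP-D3(BJ)/def2-SVP in the gas phase for the methyl member, 10.4 kcal/mol, is lower than that for the methoxy member, 13.5 kcal/mol. On the size of the gap, the blind forecast of 2.5 kcal/mol for the gap by which the methoxy member would lie below the other, both barriers taken in electronic energy above the separated molecules at ωB97M-V/def2-TZVP//B3LYP-D3(BJ)/def2-SVP in the gas phase, came out 5.6 kcal/mol too large.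

What has the swap on C7 done to the barrier? The barrier in electronic energy above the separated molecules at ωB97M-V/def2-TZVP//B3LYP-D3(BJ)/def2-SVP in the gas phase of the methoxy member lies 3.1 kcal/mol above that of the methyl member.

Now you go to the transition states, the methoxy member beside the methyl member. In both, the reacting atoms form a ring of five atoms. By bond order is meant the Wiberg bond order in the IAO basis, at B3LYP-D3(BJ)/def2-SVP. How far have C8-C7 and N5-C9 each come at that point? The two members are about the same in the mean share of their change in bond order that the two forming bonds have made, the share of its change in bond order that C8-C7 has made, the share of its change in bond order that N5-C9 has made and the synchronicity, all at the transition state. And where on the path does each saddle point stand? The transition state is early in both members.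

The methyl member ends in `C[C:7]1(C)[CH:8]=[N:4][N:5](c2ccccc2)[CH2:9]1`, with two methyl groups on C7. What does each step give at its end? The reaction energy in electronic energy between the separate, relaxed molecules of the two sides at ωB97M-V/def2-TZVP//B3LYP-D3(BJ)/def2-SVP in the gas phase for the methyl member, -66.8 kcal/mol, is lower than that for the methoxy member, -62.7 kcal/mol. To finish, put a second pair of barriers beside the first: the barrier in electronic energy above the separated molecules at B3LYP-D3(BJ)/def2-SVP in the gas phase for the methyl member, 6.6 kcal/mol, is lower than that for the methoxy member, 9.4 kcal/mol.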